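`C[C:4]([CH:2]=[CH2:6])=[CH2:3].C[N:1]=[O:9]`

Start with the bonds. C6-N1 forms. C3-O9 forms. Those are the two new bonds, and I commit to them.

Now the partners. The diene is `C=CC(=C)C`, with labels `C[C:4]([CH:2]=[CH2:6])=[CH2:3]`. C4 carries the methyl group and sits between C2 and C3. C6 and C3 are the two methylene ends. The other partner is `CN=O`, with labels `C[N:1]=[O:9]`. N1 carries a methyl group and is doubly bonded to O9.

Next, the bonds that change order. C6-C2 drops to a single bond. C4-C3 drops to a single bond. C2-C4 rises to a double bond. N1-O9 drops to a single bond. That gives `CC1=CCN(C)OC1`, and as drawn it holds one ring of six members, with nitrogen next to oxygen.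

At the saddle point the reacting atoms form a ring of six atoms, and its shape is endo.

Now I need energies, and a convention comes before them. For what I write next, the level is B3LYP-D3(BJ)/def2-SVP in the gas phase and the energies are given in electronic energy, unless something else is named; a barrier is counted from the separated molecules. The saddle point and the minima on both sides were optimised at this level. Every other level is a single point on those geometries.

My questions are plain. How high is the barrier at the geometry's own level? What does each of the other levels give for it? By how much does each differ from the geometry's own level?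

I take the barriers one level after another. At the geometry's own level I find a barrier in electronic energy above the separated molecules at B3LYP-D3(BJ)/def2-SVP in the gas phase that comes to 5.4 kcal/mol. The next level has a barrier in electronic energy above the separated molecules at B3LYP-D3(BJ)/def2-TZVP//B3LYP-D3(BJ)/def2-SVP in the gas phase that comes to 9.3 kcal/mol. Then comes a barrier in electronic energy above the separated molecules at M06-2X/6-31G(d)//B3LYP-D3(BJ)/def2-SVP in the gas phase that comes to 10.4 kcal/mol. After that stands a barrier in electronic energy above the separated molecules at M06-2X/def2-TZVP//B3LYP-D3(BJ)/def2-SVP in the gas phase that comes to 13.5 kcal/mol. The list of barriers closes with a barrier in electronic energy above the separated molecules at ωB97M-V/def2-TZVP//B3LYP-D3(BJ)/def2-SVP in the gas phase that comes to 14.8 kcal/mol.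

Reaction energies get their own turn. The geometry's own level yields a -37.2 kcal/mol reaction energy in electronic energy between the separate, relaxed molecules of the two sides at B3LYP-D3(BJ)/def2-SVP in the gas phase. Next I note a -29.9 kcal/mol reaction energy in electronic energy between the separate, relaxed molecules of the two sides at B3LYP-D3(BJ)/def2-TZVP//B3LYP-D3(BJ)/def2-SVP in the gas phase. Then there is a -42.2 kcal/mol reaction energy in electronic energy between the separate, relaxed molecules of the two sides at M06-2X/6-31G(d)//B3LYP-D3(BJ)/def2-SVP in the gas phase. The fourth entry is a -37.3 kcal/mol reaction energy in electronic energy between the separate, relaxed molecules of the two sides at M06-2X/def2-TZVP//B3LYP-D3(BJ)/def2-SVP in the gas phase. The fifth is a -35.8 kcal/mol reaction energy in electronic energy between the separate, relaxed molecules of the two sides at ωB97M-V/def2-TZVP//B3LYP-D3(BJ)/def2-SVP in the gas phase.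

Now the shifts, in the same order of levels. Going from B3LYP-D3(BJ)/def2-SVP to B3LYP-D3(BJ)/def2-TZVP//B3LYP-D3(BJ)/def2-SVP, in electronic energy in the gas phase, raises the barrier, counted from the separated molecules, by 3.9 kcal/mol. Going from B3LYP-D3(BJ)/def2-SVP to M06-2X/6-31G(d)//B3LYP-D3(BJ)/def2-SVP, in electronic energy in the gas phase, raises the barrier, counted from the separated molecules, by 5.0 kcal/mol. Going from B3LYP-D3(BJ)/def2-SVP to M06-2X/def2-TZVP//B3LYP-D3(BJ)/def2-SVP, in electronic energy in the gas phase, raises the barrier, counted from the separated molecules, by 8.2 kcal/mol. Going from B3LYP-D3(BJ)/def2-SVP to ωB97M-V/def2-TZVP//B3LYP-D3(BJ)/def2-SVP, in electronic energy in the gas phase, raises the barrier, counted from the separated molecules, by 9.4 kcal/mol.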